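The forecaster thought at once of a four-centre swap of two single bonds between closed-shell partners, and it reasoned that such a swap would be very hard to bring about with nothing to help it. The partners are ethene, `C=[CH2:3]`, and the amidine-type molecule `[H]/N=[CH:7]\[N:6](N)O`. As drawn, C3 gives up H3 and takes N6, while C7 gives up N6 and takes H3. C3-H3 breaks and N6-C7 breaks; C7-H3 forms and N6-C3 forms. The products are `N=[CH2:7]` and `C=[CH:3][N:6](N)O`. The four reacting atoms H3, C3, N6 and C7 make up a ring of four atoms at the transition state.

On the height of the barrier, the forecaster reasoned that the vinylic bond from C3 to H3 would be strong and not acidic. It thought that the bond between C7 and N6 would carry some double-bond character from the neighbouring imine group, and it thought that the hydroxy and amino groups on N6 would take some of that away. The forecaster argued that the lone pair on N6 could help somewhat by reaching for C3 while its old bond loosens. The forecaster also expected the two pi systems to take up some of the shifting electron density. Even with these helps it expected a very demanding climb.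

On the look of the transition state, the forecaster reasoned that the bonds traded are alike in kind, so that the energy change should be small. It thought that giving up the amidine conjugation would tilt the balance slightly against the products. From that it concluded that the transition state should be central.

On the lengths, the forecaster pictured the hydrogen as clearly displaced from C3 toward C7, with C3-H3 expected to be stretched accordingly. The new bond from N6 to C3 was expected to be only partly made, longer than a normal single bond but clearly bonding.

The saddle point and the energies are the RGD1 data set's: electronic energies at B3LYP-D3/TZVP in the gas phase, each side as the set optimised it, each molecule on its own. The set assigned the saddle point to this reaction with a trained classifier and reports no path followed from it at a DFT level. Bond orders (Wiberg, IAO basis) and IAO charges are ours, at B3LYP-D3(BJ)/def2-SVP on the set's geometries.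

The geometry comes before the energies. For the bond that hands over the hydrogen, the optimised saddle point has C3-H3 at 1.38 Å at the transition state. Here the forecast of 1.45 Å for C3-H3 came out 0.07 Å too long, which counts as a hit. The hydrogen's new partner is found with C7-H3 at 1.56 Å. The nitrogen side of the ring shows N6-C3 at 1.51 Å. On this distance, the forecast of 1.75 Å for N6-C3 came out 0.24 Å too long. The bond that the nitrogen gives up stands with N6-C7 at 1.68 Å.

The bond orders describe the same ring in another currency. Of the two forming bonds, the bond order of C7-H3 at the transition state, 0.32, is smaller than that of N6-C3, 0.86. Of the two breaking bonds, the bond order of C3-H3 at the transition state, 0.47, is smaller than that of N6-C7, 0.63. Counted as shares of each bond's change, N6-C3 has made 76% of its change in bond order at the transition state, and C7-H3 has made 34% of its change in bond order. For the other pair, C3-H3 has made 51% of its change in bond order, and N6-C7 has made 43% of its change in bond order. On average the four forming and breaking bonds stand at 51% of their change in bond order. As to where the saddle point sits between the two sides, the blind forecast that the transition state would be central holds: this is a central transition state.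

Now the energies. The balance between the two sides is a reaction energy that comes to 4.0 kcal/mol. The way back has a reverse barrier of 74.6 kcal/mol above the separate products. In the forward direction the calculation finds a barrier of 78.6 kcal/mol above the separate reactants. The blind forecast of 88.0 kcal/mol for the barrier came out 9.4 kcal/mol too high. A second calculation, at the more reliable ωB97M-V/def2-TZVP//B3LYP-D3(BJ)/def2-SVP and with each molecule at its lowest located minimum, gives this step a forward barrier of 86.2 kcal/mol.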